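The forecaster thought at once of a double hydrogen transfer, with two imines as the partners. Partner A is `[H]/N=[CH:3]\[CH3:6]`, which bears H6, C3, H3 and C6, and partner B is `[CH2:1]=[N:9]C`, which bears C1 and N9. The whole step reads `C[N:9]=[CH2:1].[H]/N=[CH:3]\[CH3:6]>>C[NH:9][CH3:1].N=[C:3]=[CH2:6]`. As drawn, C6-H6 breaks and C3-H3 breaks on one molecule, while C1-H6 forms and N9-H3 forms on the other, and the products are `CNC` and `C=C=N`. The reacting atoms form a ring of six atoms at the saddle point.

The forecaster reasoned that both hydrogens would be in flight within that cyclic array. It reasoned that the amine product should be a comfortable gain, but that the cumulated product should be costly beside the imine it comes from. The net change was therefore expected to cost energy, and the forecaster concluded that the transition state would be late. The forecaster argued that the receiving imine should offer no polar driving force beyond its own polarity, and it thought that this and the costly cumulene would put the barrier high above the complex of the two imines. For the geometry, the forecaster pictured each hydrogen roughly midway. It guessed one and the same length for the forming C1-H6 and for the breaking C3-H3.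

The geometry of the optimised saddle point comes before any energy. On the side of the hydrogen that goes to carbon, the structure shows C1-H6 measuring 1.45 Å at the transition state, against C1-H6 measuring 1.11 Å at the product end of the path. On that distance, the blind forecast of 1.40 Å for C1-H6 at the transition state was 0.05 Å too short, which counts as a hit. The bond that releases the same hydrogen appears with C6-H6 measuring 1.33 Å. The second hydrogen leaves C3, and here the calculation finds C3-H3 measuring 1.53 Å, starting from C3-H3 measuring 1.10 Å at the reactant end of the path. The blind forecast of 1.40 Å for C3-H3 at the transition state was 0.13 Å too short, which counts as a hit. Its new bond to nitrogen has N9-H3 measuring 1.15 Å. H3 thus lies further towards nitrogen than the roughly midway position that the forecaster pictured. The motion across the saddle point is described by a single imaginary frequency of 1492i cm-1.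

How far each bond has changed is a matter of bond orders, and a convention is needed: by bond order is meant the Wiberg bond order in the IAO basis, by charge the IAO charge, at B3LYP-D3(BJ)/def2-SVP. For the hydrogen bound for carbon, C1-H6 has covered 44% of the way to its product bond order at the transition state, and C6-H6 has covered 43% of the way to its product bond order. For the hydrogen bound for nitrogen, N9-H3 has covered 71% of the way to its product bond order, and C3-H3 has covered 70% of the way to its product bond order. Over all of them, the four forming and breaking bonds have made 57% of their change in bond order on average, and the analysis assigns a synchronicity of 0.84 at the transition state. Regarding the place of the saddle point between the two ends, the blind forecast that the transition state would be late does not hold: the transition state is central.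

The energies follow under one convention: unless something else is named, an energy here is an electronic energy at ωB97M-V/def2-TZVP on geometries from B3LYP-D3(BJ)/def2-SVP in the gas phase, and a barrier is counted from the complex of the two partners. Between the ends of the path the computation yields a reaction energy of 9.8 kcal/mol in electronic energy between the minima at the two ends of the path at ωB97M-V/def2-TZVP//B3LYP-D3(BJ)/def2-SVP in the gas phase. A decomposition at the saddle point is available for the two molecules separately. It requires 65.2 kcal/mol of electronic energy to distort partner A into its transition-state shape at B3LYP-D3(BJ)/def2-SVP in the gas phase. The other molecule requires 13.9 kcal/mol of electronic energy to distort partner B into its transition-state shape at B3LYP-D3(BJ)/def2-SVP in the gas phase. Set against these costs is an electronic interaction energy of -24.4 kcal/mol between the two distorted partners at the transition state at B3LYP-D3(BJ)/def2-SVP in the gas phase. That decomposition belongs to a barrier in electronic energy above the separated molecules at B3LYP-D3(BJ)/def2-SVP in the gas phase that comes to 54.8 kcal/mol. Counted from the complex, the climb is a barrier in electronic energy above the complex of the two partners at ωB97M-V/def2-TZVP//B3LYP-D3(BJ)/def2-SVP in the gas phase that comes to 69.8 kcal/mol. In size, the blind forecast of 42.0 kcal/mol for the barrier in electronic energy above the complex of the two partners at ωB97M-V/def2-TZVP//B3LYP-D3(BJ)/def2-SVP in the gas phase was 27.8 kcal/mol too low.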